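`C[CH:8](C(N)(N)[C:5](O)=[O:6])[CH2:9][OH:4]`

The reacting carbon C8 carries a methyl group and the hydroxymethyl carbon C9, and O4 on C9 holds the hydroxyl hydrogen H4. C8 is also bonded to a carbon with two amino groups. That same carbon bears the carboxyl group, whose carbon is C5 and whose carbonyl oxygen is O6. C8 and C5 are thus both attached to the diamino carbon, so a bond between them closes a three-membered ring.

The step as drawn is `C[CH:8](C(N)(N)[C:5](O)=[O:6])[CH2:9][OH:4]>>C[CH:8]1C(N)(N)[C:5]1(O)[OH:6].[O:4]=[CH2:9]`.

C8-C5 forms and O6-H4 forms, while C8-C9 breaks and O4-H4 breaks. C9-O4 rises to a double bond in formaldehyde, and C5-O6 drops to a single bond, so that C5 ends up with two hydroxyl groups. At the transition state the reacting atoms form a ring of six atoms.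

Working from the drawings, the forecaster reasoned that the electron flow could run around that ring in one event. It concluded that the path would run in one stage. The forecaster argued that creating a three-membered ring would be expensive. It reasoned that the step would also give up the carboxyl double bond and a carbon-carbon bond in exchange for the weaker carbonyl of formaldehyde and a ring bond. The amino groups were thought to help C5 accept the new bond, but the forecaster judged that this help would leave the cost in place. The forecaster inferred a definite figure for the barrier from these costs. The forecaster expected an endothermic step, and it concluded that the transition state would be late, with C8-C5 largely formed and C8-C9 largely broken. For H4 the forecaster reasoned that charge building on O6 would pull the hydrogen across. It argued that H4 should loosen from O4 as C9 develops carbonyl character, before O6 binds it. It concluded that O4-H4 would change ahead of O6-H4.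

The calculation can now be followed along the path, under two conventions. Energies are given in electronic energy at B3LYP-D3(BJ)/def2-SVP in the gas phase, unless something else is named, and a barrier is counted from the minimum at the reactant end of the path. By bond order is meant the Wiberg bond order in the IAO basis, by charge the IAO charge.

The bonds to follow are the two at C8 and the two at H4. 2% into the stretch of the path in which the bonds change, the electronic energy at B3LYP-D3(BJ)/def2-SVP in the gas phase stands at 33.7 kcal/mol above the minimum at the reactant end of the path; C8-C5 is 2.21 Å long (bond order 0.07), O6-H4 is 1.64 Å long (0.11), C8-C9 is 1.74 Å long (0.91), O4-H4 is 0.98 Å long (0.76).

How many stages does the path have? The blind forecast that the path would run in one stage holds: the path has a single stage.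

Where along the stretch does the saddle point stand, and how high is it? The transition state lies at 56% of the stretch of the path in which the bonds change. That saddle point stands as a 71.8 kcal/mol barrier in electronic energy above the minimum at the reactant end of the path at B3LYP-D3(BJ)/def2-SVP in the gas phase. Its counterpart on the same geometry is a 75.4 kcal/mol barrier in electronic energy above the minimum at the reactant end of the path at ωB97M-V/def2-TZVP//B3LYP-D3(BJ)/def2-SVP in the gas phase. The blind forecast of 55.0 kcal/mol for the barrier in electronic energy above the minimum at the reactant end of the path at B3LYP-D3(BJ)/def2-SVP in the gas phase came out 16.8 kcal/mol too low. As to the place of the saddle point on the path, the blind forecast that the transition state would be late holds: judged by how far the bond changes have come, the transition state is late.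

What does the passage of H4 from one oxygen to the other look like? On that sequence, the forecast that O4-H4 would change before O6-H4 along the path does not hold: along the path O4-H4 and O6-H4 change together. The midpoints of the two changes can be read directly: O4-H4 reaches half of its change at 48% of the stretch of the path in which the bonds change, and O6-H4 reaches half of its change at 48% of that stretch. At the transition state, O4-H4 and O6-H4 are about equally far along.

The carbon skeleton is the next thing to examine. At C8, C8-C9 reaches half of its change at 49% of the stretch of the path in which the bonds change, and C8-C5 reaches half of its change at 56% of that stretch. The ring bond can then be compared with both contacts of the migrating hydrogen: at the transition state, O6-H4 is further along than C8-C5, and at the transition state, O4-H4 is further along than C8-C5.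

Beyond the saddle point, the same four bonds are worth one more look. 99% into the stretch of the path in which the bonds change, the electronic energy at B3LYP-D3(BJ)/def2-SVP in the gas phase stands at 61.2 kcal/mol above the minimum at the reactant end of the path; C8-C5 is 1.60 Å long (bond order 0.83), O6-H4 is 0.98 Å long (0.77), C8-C9 is 2.51 Å long (0.07), O4-H4 is 1.73 Å long (0.09).

At 99% of that stretch the path is not yet at its end: the energy there lies 13.0 kcal/mol above the minimum at the product end of the path. The calculation gives a reaction energy of 48.2 kcal/mol in electronic energy between the minima at the two ends of the path at B3LYP-D3(BJ)/def2-SVP in the gas phase.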